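Start at the reactant end of the path, with both molecules as drawn: `Br[C:2]#[N+:8][O-:5].C[C:4](c1ncco1)=[O:6]>>C[C@@:4]1(c2ncco2)[O:5][N:8]=[C:2](Br)[O:6]1`. On the left stands `[O-:5][N+:8]#[C:2]Br`. Its carbon C2 carries the bromine and is tied to N8 by a triple bond, and N8 carries O5, with a formal plus charge on N8 and a formal minus charge on O5. Beside it stands the ketone `C[C:4](=[O:6])c1ncco1`. Its carbonyl carbon C4 holds a methyl group, the carbonyl oxygen O6 and a five-membered ring with one nitrogen and one oxygen in it. That ring is joined to C4 through the carbon between its nitrogen and its oxygen.

As drawn, from left to right, this step is a 1,3-dipolar cycloaddition of a nitrile oxide to a carbonyl group.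

Now read across the arrow as you would read any scheme before ordering reagents. Two bonds form, C2-O6 and O5-C4. Together they close a new five-membered ring made of C4, O5, N8, C2 and O6. O6-C4 drops to a single bond, and C4 ends up with four single bonds: to the methyl group, the side ring, O5 and O6. C2-N8 is drawn as a triple bond on the left and a double bond on the right. The bromine stays on C2, the side ring is drawn alike on both sides, and the right-hand structure carries no formal charges.

Next come the terms for the numbers. Throughout, energies are given in electronic energy at B3LYP-D3(BJ)/def2-SVP in the gas phase, unless something else is named, and a barrier is counted from the complex of the two partners. In the same way, by bond order is meant the Wiberg bond order in the IAO basis.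

Take C2 and O6, and O5 and C4, the two pairs of atoms that have to join. How far apart do they stand, and at what energy? At 3% of the stretch of the path in which the bonds change the electronic energy at B3LYP-D3(BJ)/def2-SVP in the gas phase is 9.1 kcal/mol above the complex of the two partners, with C2-O6 at 2.31 Å (bond order 0.06), O5-C4 at 2.50 Å (0.07).

Where does the transition state lie? The transition state lies at 36% of the stretch of the path in which the bonds change. The climb to it comes out as a barrier in electronic energy above the complex of the two partners at B3LYP-D3(BJ)/def2-SVP in the gas phase that comes to 16.5 kcal/mol, and next to it stands a barrier in electronic energy above the complex of the two partners at ωB97M-V/def2-TZVP//B3LYP-D3(BJ)/def2-SVP in the gas phase that comes to 17.6 kcal/mol.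

How far have the bond changes come at that point? Judged by how far the bond changes have come at the transition state, 28% on average (under 40% early, over 60% late), the transition state is early; the per cent of the stretch says where it lies on the way, which is another measure. Along the path the bonds change in one stage.

Then look at C2-O6 and O5-C4 once more, on the other side of the transition state. At 73% of the stretch of the path in which the bonds change the electronic energy at B3LYP-D3(BJ)/def2-SVP in the gas phase is 2.6 kcal/mol below the complex of the two partners, with C2-O6 at 1.47 Å (bond order 0.89), O5-C4 at 1.90 Å (0.58). At 73% of that stretch the path is not yet at its end: the energy there lies 22.0 kcal/mol above the minimum at the product end of the path. For the step as a whole, the calculation gives a -24.6 kcal/mol reaction energy in electronic energy between the minima at the two ends of the path at B3LYP-D3(BJ)/def2-SVP in the gas phase. B3LYP-D3(BJ)/def2-SVP puts this step's reaction energy too high: on the same geometries ωB97M-V/def2-TZVP gives -35.6 kcal/mol.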